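In `c1cncc([S@@+:1]([CH2-:2])[CH2:3][CH3:7])c1>>c1cncc([S:1][CH3:2])c1.[CH2:3]=[CH2:7]` the bonds to be made and broken are H7-C2, which forms, and H7-C7 and C3-S1, which break. As drawn, from left to right, this step is an alpha',beta elimination of a free sulfonium ylide over five centres, the ylide carbon taking the beta hydrogen, giving an alkene and a sulfide. The reactant `[CH2-:2][S@@+:1]([CH2:3][CH3:7])c1cccnc1` is a neutral molecule with two formal charges on neighbouring atoms: a positive charge on the sulfur S1 and a negative charge on the methylene carbon C2 bonded to it. S1 is a stereocentre as drawn, with three different carbon substituents: C2, the methylene carbon C3 of an ethyl group, and a carbon of a pyridine ring. That ring is six-membered, and one ring carbon lies between its nitrogen and the carbon bearing sulfur. C2 carries two hydrogens, and C3 carries two hydrogens and the bond to C7. C7 is the methyl end of the ethyl group, and H7 is one of its three hydrogens. The C7-C3 bond rises to a double bond. New in the products are the methyl group at C2, which now bears the former H7 in the neutral sulfide `[CH3:2][S:1]c1cccnc1`, where S1 holds two carbon substituents, and the separate molecule ethene `[CH2:3]=[CH2:7]`, in which C3 and C7 each bear two hydrogens. Measured from the reactant at its lowest located minimum, the two barriers share one level, B3LYP-D3(BJ)/def2-SVP, which also gave geometries and harmonic frequencies; the gas counts as ideal, 1 atm, 298.15 K; in this class one molecule passes through the saddle point. Three terms lead from the electronic barrier to the free energy of activation: zero-point energy, thermal enthalpy, and minus the temperature times the entropy, each as a change. A barrier of 10.8 kcal/mol in free energy stands beside this step's electronic barrier of 12.3 kcal/mol: the correction is -1.5 kcal/mol. In the 62 steps counted for this class the median correction is -1.9 kcal/mol, four in five from -2.4 kcal/mol to -1.3 kcal/mol; this step's correction lies inside that range. With 1.9 kcal/mol taken off, the electronic barrier met the barrier in free energy within 0.6 kcal/mol in at least four of five counted steps; the same serves for a further step of the class. What the median correction gives here, 10.4 kcal/mol, misses the computed 10.8 kcal/mol by 0.4 kcal/mol: inside the margin.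

How often such an estimate holds was counted on some computed cases of the class; for further cases it may hold less often.

B3LYP-D3(BJ)/def2-SVP puts this step's electronic barrier too low: on the same geometries ωB97M-V/def2-TZVP gives 20.8 kcal/mol.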